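A: The forecaster saw the drawn structures, the bonds that change, the level and the medium. It saw no number of the calculation. The starting ether is `N#Cc1cccc([C@H:2]([O:7][CH:4]=[CH2:5])[CH:1]=[CH2:9])c1`, and it goes to the aldehyde `N#Cc1cccc(/[CH:2]=[CH:1]/[CH2:9][CH2:5][CH:4]=[O:7])c1`.

B: Read the bonds off for me.

A: C5-C9 forms between the two terminal methylene carbons. O7-C2 breaks at the carbon that carries the aryl ring. In the drawing C4-O7 rises to a double bond, and C2-C1 rises to a double bond next to the ring. C5-C4 drops to a single bond, and C1-C9 drops to a single bond. The reacting atoms form a ring of six atoms at the transition state, and its shape is a boat.

B: What did the forecaster make of the aryl group on C2?

A: The forecaster reasoned that the aryl ring would stabilise partial positive or radical character arising on C2 as the bond to oxygen lengthens. It expected the breaking bond to be stretched, and it expected the forming carbon-carbon bond to stay long. The cyano group in the meta position was thought to temper that stabilisation without changing the outcome.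

B: And the position of the transition state along the path?

A: The forecaster argued that the gain of an aldehyde and of an alkene next to the ring should pull the transition state toward the reactant side. Its committed guess was nevertheless that the transition state would be central.

B: How did it reach a barrier?

A: The forecaster thought the boat would suffer from eclipsing across the forming ring and would lie above a chair alternative. It reasoned that the aryl group should bring the intrinsic barrier down. From those two opposed effects it guessed a value for the free-energy barrier.

B: Then start with geometry. How long is the new carbon-carbon contact at the saddle point?

A: The optimised structure has C5-C9 at 2.60 Å at the transition state, against C5-C9 at 1.53 Å at the product end of the path. The blind forecast of 2.35 Å for C5-C9 at the transition state came out 0.25 Å too short.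

B: And the bond to oxygen?

A: It starts with O7-C2 at 1.42 Å at the reactant end of the path, and the saddle point shows O7-C2 at 2.01 Å at the transition state. On this second length, the forecast of 2.05 Å for O7-C2 came out 0.04 Å too long, which counts as a hit.

B: Lengths are one gauge. How far have the two bonds come in bond order?

A: A word on definitions: charges are IAO charges and bond orders are Wiberg bond orders in the IAO basis, at B3LYP-D3(BJ)/def2-SVP. By that gauge C5-C9 has covered 21% of the way to its product bond order at the transition state, while O7-C2 has covered 62% of the way to its product bond order. The mean is also available: on average the two forming and breaking bonds stand at 41% of their change in bond order.

B: Where does that put the transition state?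

A: The blind forecast that the transition state would be central holds: this is a central transition state.

B: Does the motion across the saddle point involve both bonds?

A: The structure has a single imaginary frequency of 311i cm-1. In that mode C5-C9 makes up 47% of the stretching of the two forming and breaking bonds in the imaginary mode, and O7-C2 makes up 53% of the stretching of the two forming and breaking bonds in the imaginary mode.

B: Now the energies. Under which convention?

A: For the energies, what follows is free energy (harmonic, 1 M) at ωB97M-V/def2-TZVP on geometries from B3LYP-D3(BJ)/def2-SVP in the gas phase wherever nothing else is named, with each barrier counted from the minimum at the reactant end of the path. The two ends of the path are linked by a reaction energy in free energy (harmonic, 1 M) between the minima at the two ends of the path at ωB97M-V/def2-TZVP//B3LYP-D3(BJ)/def2-SVP in the gas phase that comes to -20.2 kcal/mol.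

B: How high is the climb to the boat?

A: The calculation finds a 33.2 kcal/mol barrier in free energy (harmonic, 1 M) above the minimum at the reactant end of the path at ωB97M-V/def2-TZVP//B3LYP-D3(BJ)/def2-SVP in the gas phase. As to that height, the blind forecast of 32.0 kcal/mol for the barrier in free energy (harmonic, 1 M) above the minimum at the reactant end of the path at ωB97M-V/def2-TZVP//B3LYP-D3(BJ)/def2-SVP in the gas phase came out 1.2 kcal/mol too low, which counts as a hit.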